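The bonds to make and break are all in this drawing: `COC/[C:2](C)=[S+:7]/[O-:1].COC(=O)[CH:6]=[CH2:5]>>COC[C@@:2]1(C)[S:7][O:1][C@H:6](C(=O)OC)[CH2:5]1`. Two new bonds have to be made. C2-C5 forms between the carbon that carries the methyl and methoxymethyl groups and the methylene end of the acrylate. O1-C6 forms between the oxygen of the sulfur partner and the acrylate carbon that carries the ester group. Two double bonds have to give way as well: C2-S7 drops to a single bond, and C5-C6 drops to a single bond. S7-O1 is drawn as a single bond on both sides of the arrow. In the left-hand drawing S7 bears a formal plus charge and O1 a formal minus charge; the product as drawn bears neither.

Follow the atoms round. The chain C2, S7, O1 in one partner meets the pair C5, C6 in the other, three atoms from one side and two from the other, so a five-membered ring closes. Its order is C2, S7, O1, C6, C5, and C5 is bonded to C2 again. The orientation can be read straight off the drawing: the ester group ends up on the ring carbon bonded to O1, and C2 is bonded to sulfur and keeps its methyl and methoxymethyl groups. The product as drawn has two stereocentres, C2 and C6.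

C2-C5 and O1-C6 form in the same step. At the saddle point the reacting atoms form a ring of five atoms, and the shape is exo, with the ester carbonyl group s-cis to the reacting C5-C6 double bond.

Each number in a solvent rests on single points at the gas-phase geometries, in electronic energy at B3LYP-D3(BJ)/def2-SVP, and is set against the gas phase; the barrier is counted from the complex of the two partners; up to 0.5 kcal/mol counts as about the same. For the closure of this ring the calculation finds a barrier of 18.8 kcal/mol in the gas phase. The ester group on C6 comes through the step intact. The conductor-like model lowers the barrier by 0.6 kcal/mol in acetonitrile and lowers it by 0.3 kcal/mol in toluene: the second counts as about the same as in the gas phase. The methyl and methoxymethyl groups on C2 come through intact as well. SMD lowers the barrier by 1.4 kcal/mol in acetonitrile and lowers it by 0.8 kcal/mol in toluene. The two continuum models part most for acetonitrile: SMD gives a barrier 0.8 kcal/mol lower than the conductor-like model. C5 keeps its two hydrogens. The charges are IAO charges. The labelled atoms as drawn are O1, S7 and C2 of the sulfur partner and C5 and C6 of the acrylate: C2-C5 and O1-C6 form, C2-S7 and C5-C6 drop to a single bond, and S7-O1 is drawn single on both sides. The labelled atoms bear 0.45 e less charge, whatever its sign, at the transition state than at the reactant end of the path. Take 100 steps computed alike whose labelled atoms bear over 0.10 e less charge, signs aside, at the transition state: acetonitrile in the conductor-like model lowers the barrier in 30 of them, leaves it about the same in 35 and raises it in 35; this step is among the 30 with the lower barrier; in SMD acetonitrile lowers this step's barrier. The def2-SVP basis is too small for the bonds of oxidised sulfur. B3LYP-D3(BJ)/def2-SVP puts this step's gas-phase barrier too low: on the same geometries ωB97M-V/def2-TZVP gives 27.8 kcal/mol.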